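The trifluoroacetyl member is drawn as `C[C@@:9]12C[C@H](C(=O)C(F)(F)F)[C@@H:3]([CH:1]=[N:7]1)[N:2]=[N:4]2>>C[C:9]1=[N:7][CH:1]=[CH:3][C@@H](C(=O)C(F)(F)F)C1.[N:2]#[N:4]`, and the hydrogen member as `C[C@@:9]12CC[C@@H:3]([CH:1]=[N:7]1)[N:2]=[N:4]2>>C[C:9]1=[N:7][CH:1]=[CH:3]CC1.[N:2]#[N:4]`. Taken from left to right as drawn, each of the two reactions is a retro-Diels-Alder loss of dinitrogen from the bridged adduct of an azine and an alkene or allene.

One group separates the two reactions: the trifluoroacetyl member carries a trifluoroacetyl group where the hydrogen member carries a hydrogen atom, on the unlabelled ring carbon bonded to C3. The left-hand side of each member is a single bridged bicycle. C3 and C9 are its bridgeheads, and three bridges of two atoms each join them: C1 and N7; N2 and N4; and two unlabelled carbons, a methylene carbon at the C9 end and the group-bearing carbon at the C3 end. The right-hand side of each member holds two molecules: a six-membered ring made up of C9, N7, C1, C3 and the two unlabelled carbons, and dinitrogen, made up of N2 and N4. The bond changes are common to both members. C9-N4 breaks and N2-C3 breaks, which detaches N2 and N4 from the ring system. C9-N7 rises to a double bond, C3-C1 rises to a double bond, and C1-N7 drops to a single bond. N4-N2 rises to a triple bond. The group-bearing carbon stands next to C3 on both sides, with the methylene carbon between it and C9; on the right-hand side, C3 is one end of the carbon-carbon double bond.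

The four reaction energies are computed at B3LYP-D3(BJ)/def2-SVP for the gas phase; two reaction energies within 1.0 kcal/mol of each other are too close to call; otherwise the more negative one is named as the lower; the structures of reactants and products were optimised once, at B3LYP-D3(BJ)/def2-SVP, and their harmonic frequencies come from that level too; for both members the reaction energy is taken between the separate, relaxed molecules of the two sides, right-hand side less left-hand side; each free energy is that of ideal gases at 1 atm and 298.15 K; both reactions split one molecule into two; the entropy gained with the new free motion enters only the free energy, with a minus sign. In electronic energy the trifluoroacetyl member shows a reaction energy of -34.2 kcal/mol, the hydrogen member one of -31.6 kcal/mol, so that the trifluoroacetyl member lies 2.6 kcal/mol lower. In free energy the reaction energy of the trifluoroacetyl member is -49.4 kcal/mol and that of the hydrogen member -46.9 kcal/mol: the trifluoroacetyl member is lower in reaction energy by 2.5 kcal/mol. Run the hydrogen member's reaction forwards and the trifluoroacetyl member's backwards, on paper: the energy of that exchange is the hydrogen member's reaction energy less the trifluoroacetyl member's. The step from electronic energy to free energy changes the reaction energy of the trifluoroacetyl member by -15.2 kcal/mol and that of the hydrogen member by -15.3 kcal/mol; with its sign, the difference is +2.6 kcal/mol before and +2.5 kcal/mol after the change, 0.1 kcal/mol apart. From 385 reactions of this class 416 pairs were formed and counted: by size, reaction energies shift by 15.3 kcal/mol in the median and differences change by 0.2 kcal/mol; eight in ten differences change by no more than 0.4 kcal/mol; 191 pairs can be ranked in electronic energy, and in free energy the ranking is unchanged in 174, reversed in none and lost, as too close, in 17; this pair was itself counted for the class. On a further pair from this class, no correction is applied: the difference in electronic energy is taken over in free energy, and eight times out of ten that misses by 0.4 kcal/mol or less; the ranking is kept in 174 of 191 ranked pairs; single reaction energies are shifted at least twice as much, 15.3 kcal/mol against 0.2 kcal/mol in the median; whether the harmonic treatment is right in itself, these counts do not say. Carried over unchanged, this pair's difference would be off by 0.1 kcal/mol, within the 0.4 kcal/mol allowed; the ranking is the same both times: the trifluoroacetyl member lies lower in electronic energy and in free energy.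

How often such an estimate holds was counted on some computed cases of the class; for further cases it may hold less often.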